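Take `CC[C@:7]1(C2CCC2)[CH2:2][C:5](=O)[O:6]1>>CC[C:7](C1CCC1)=[CH2:2].O=[C:5]=[O:6]`: the ring carbon C7 carries an ethyl group and a cyclobutyl group, and it is bonded to the ring oxygen O6 and to the methylene carbon C2. Next to C2 stands the carbonyl carbon C5, which also holds O6, and these four atoms make up a four-membered ring. The cyclobutyl group and the ethyl group stay on C7 from one side of the arrow to the other.

As drawn, from left to right, this step is a loss of carbon dioxide from a beta-lactone ([2+2] cycloreversion to an alkene). Two bonds break, C2-C5 and C7-O6. C2-C7 rises to a double bond in the alkene, and O6-C5 rises to a double bond in carbon dioxide.

The saddle point and the minima on both sides were optimised at B3LYP-D3(BJ)/def2-SVP in the gas phase, and every other level here is a single point on those structures. Two questions stand open. How high is the barrier at each level, and how far does each single point stand from the level of the geometry?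

Unless something else is named, an energy here is an electronic energy at B3LYP-D3(BJ)/def2-SVP in the gas phase, and a barrier is counted from the reactant at its lowest located minimum. For this step, the optimisation level itself yields a barrier in electronic energy above the reactant at its lowest located minimum at B3LYP-D3(BJ)/def2-SVP in the gas phase that comes to 31.9 kcal/mol. A single point with another basis set gives a barrier in electronic energy above the reactant at its lowest located minimum at B3LYP-D3(BJ)/6-31G(d)//B3LYP-D3(BJ)/def2-SVP in the gas phase that comes to 31.4 kcal/mol. Keeping that basis set and taking another density functional, the calculation arrives at a barrier in electronic energy above the reactant at its lowest located minimum at M06-2X/6-31G(d)//B3LYP-D3(BJ)/def2-SVP in the gas phase that comes to 40.1 kcal/mol. The remaining single point, with a third density functional and a third basis set, gives a barrier in electronic energy above the reactant at its lowest located minimum at ωB97X-D/6-311+G(d,p)//B3LYP-D3(BJ)/def2-SVP in the gas phase that comes to 35.1 kcal/mol.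

What separates the lactone from the alkene and carbon dioxide in energy? The optimisation level yields a reaction energy of -4.2 kcal/mol in electronic energy between the separate, relaxed molecules of the two sides at B3LYP-D3(BJ)/def2-SVP in the gas phase. The three single points, taken in the same sequence, give a reaction energy of -2.6 kcal/mol in electronic energy between the separate, relaxed molecules of the two sides at B3LYP-D3(BJ)/6-31G(d)//B3LYP-D3(BJ)/def2-SVP in the gas phase, then a reaction energy of 1.3 kcal/mol in electronic energy between the separate, relaxed molecules of the two sides at M06-2X/6-31G(d)//B3LYP-D3(BJ)/def2-SVP in the gas phase, and then a reaction energy of -4.5 kcal/mol in electronic energy between the separate, relaxed molecules of the two sides at ωB97X-D/6-311+G(d,p)//B3LYP-D3(BJ)/def2-SVP in the gas phase.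

Each barrier can now be set against the one from the level of the geometry. For the single point that keeps the density functional, going from B3LYP-D3(BJ)/def2-SVP to B3LYP-D3(BJ)/6-31G(d)//B3LYP-D3(BJ)/def2-SVP, in electronic energy in the gas phase, moves the barrier, counted from the reactant at its lowest located minimum, by 0.5 kcal/mol, which counts as about the same. The second single point comes next: going from B3LYP-D3(BJ)/def2-SVP to M06-2X/6-31G(d)//B3LYP-D3(BJ)/def2-SVP, in electronic energy in the gas phase, raises the barrier, counted from the reactant at its lowest located minimum, by 8.2 kcal/mol. For the third, going from B3LYP-D3(BJ)/def2-SVP to ωB97X-D/6-311+G(d,p)//B3LYP-D3(BJ)/def2-SVP, in electronic energy in the gas phase, raises the barrier, counted from the reactant at its lowest located minimum, by 3.2 kcal/mol.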